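In `C[S@:8](=[O:6])[CH2:1]/[CH:4]=[CH:2]/Cc1ccccc1>>C[S:8][O:6][C@H:2](Cc1ccccc1)[CH:4]=[CH2:1]`, the bond C2-O6 has to be made and the bond C1-S8 has to be broken. The step drawn here, read from left to right, is a [2,3]-sigmatropic rearrangement of an allylic sulfoxide or selenoxide (the Mislow-Evans type). The reactant, `C[S@:8](=[O:6])[CH2:1]/[CH:4]=[CH:2]/Cc1ccccc1`, is a sulfoxide: S8 carries a methyl group, the oxygen O6 through a double bond, and the methylene carbon C1, and it is drawn as a stereocentre. C1 is bonded to C4, and C4 is joined by a trans double bond to C2, which bears one hydrogen and a benzyl group. The product, `[CH2:1]=[CH:4][C@@H:2](Cc1ccccc1)[O:6][S:8]C`, is a sulfenate ester, in which S8, with its methyl group, is singly bonded to O6, and O6 is bonded to C2. C2 carries one hydrogen, the benzyl group, O6 and a vinyl group made up of C4 and C1; it is the drawn stereocentre of this molecule, and S8 bears no stereo mark. C1 ends up as a terminal methylene carbon. C4-C1 rises to a double bond, C2-C4 drops to a single bond, and S8-O6 drops to a single bond. The comparison is of electronic energies in the gas phase; reaction energies are differences between the reactant and the product, each at its lowest located minimum; one set of geometries, optimised at B3LYP-D3(BJ)/def2-SVP, serves both levels. For this step the calculation gives a reaction energy of -1.5 kcal/mol at M06-2X/def2-TZVP and of -0.2 kcal/mol at ωB97M-V/def2-TZVP, a shift of +1.3 kcal/mol. Within the class, over 139 counted steps, the same change of level shifts the reaction energy by +1.4 kcal/mol in the median, by 0.0 kcal/mol to +2.2 kcal/mol in eight of ten; this step, one of those counted, lies inside that span. With a further step of this class in hand, add 1.4 kcal/mol to the value at M06-2X/def2-TZVP, and the result estimates its reaction energy at ωB97M-V/def2-TZVP; the margin is 1.4 kcal/mol, as far as that span reaches from the median; such a margin covers the move from one level to the other and says nothing of the error left at the second. Worked on this step, -1.5 kcal/mol plus 1.4 kcal/mol makes -0.1 kcal/mol; the value computed at ωB97M-V/def2-TZVP is -0.2 kcal/mol; the difference, 0.1 kcal/mol, is inside the margin. By experiment, the equilibrium between an allylic sulfoxide and its sulfenate usually lies on the side of the sulfoxide.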